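Study note on one step: `C[C:4]([O:7]/[CH:1]=N\N)=[CH2:8]>>C[C:4](=[O:7])[CH2:8]/[CH:1]=N\N`.

The forecaster thought of this as a shift of a carbon substituent from oxygen to carbon across a ring of four atoms, and it judged such a four-centre shift electronically disfavoured. Back to the drawing for a moment. O7 links C1 to C4, C4 carries a methyl group, and C8 is the methylene end, double-bonded to C4. C1 has a double bond to a nitrogen, and that nitrogen carries an amino nitrogen. C1-O7 breaks and C1-C8 forms, while C4-O7 rises to a double bond and C4-C8 drops to a single bond.

The forecaster reasoned that the nitrogen on C1 could stabilise positive charge there, with the amino nitrogen relaying its lone pair. It pictured a transition state leaning toward a pair of charged fragments, one around C1 and one enolate-like. The forecaster assumed that the gas phase would leave these two held together. The forecaster thought that the methyl on C4 should also help support charge on the enol fragment, which is probably mistaken, since that charge would be negative and methyl is a weak donor. The forecaster expected this polar character to soften the four-centre geometry, so it expected a barrier below the worst case. The forecaster argued that a new carbonyl group and a new carbon-carbon bond should make the step exothermic, which would pull the transition state somewhat toward the reactant side. The forecaster reasoned that the ion-pair-like character would keep both partial bonds long and comparable, so it concluded that the position would be central.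

Three things to check, then: how long the partial bonds are, how far each has come, and how high the climb is.

Geometry comes next, with two anchors from the minima: the optimised structures have C1-O7 measuring 1.37 Å at the reactant end of the path and C1-C8 measuring 1.50 Å at the product end of the path. Now the saddle point, where the calculation finds C1-C8 measuring 2.10 Å at the transition state. The forecast of 2.10 Å for C1-C8 is exactly the calculated value and counts as a hit. The bond being broken appears there as C1-O7 measuring 1.87 Å. The forecast of 1.90 Å for C1-O7 is 0.03 Å longer than the calculated value and counts as a hit.

Next, how far the bonds have come. Charges are IAO charges and bond orders are Wiberg bond orders in the IAO basis, at B3LYP-D3(BJ)/def2-SVP. The saddle structure carries C1-C8 with a bond order of 0.40 at the transition state and C1-O7 with a bond order of 0.42. On the other side of the ring sit C4-O7 with a bond order of 1.44 and C4-C8 with a bond order of 1.33. In terms of progress, C1-C8 has made 39% of its change in bond order, and C1-O7 has made 58% of its change in bond order. At the transition state, C1-C8 is less advanced than C1-O7. The two forming and breaking bonds have made 49% of their change in bond order on average at the transition state. The blind forecast that the transition state would be central holds: the transition state is central.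

What remains is the energy profile, and the path has a single stage. Energies are given in electronic energy at ωB97M-V/def2-TZVP//B3LYP-D3(BJ)/def2-SVP in the gas phase, unless something else is named, and a barrier is counted from the minimum at the reactant end of the path. Between the two ends, the calculation has a -10.5 kcal/mol reaction energy in electronic energy between the minima at the two ends of the path at ωB97M-V/def2-TZVP//B3LYP-D3(BJ)/def2-SVP in the gas phase. Now the climb itself. The barrier in electronic energy above the minimum at the reactant end of the path in the gas phase, always with the saddle point and the minima on both sides as optimised at B3LYP-D3(BJ)/def2-SVP, comes to 59.7 kcal/mol at B3LYP-D3(BJ)/def2-SVP, 65.5 kcal/mol at M06-2X/def2-TZVP and 62.4 kcal/mol at ωB97M-V/def2-TZVP. The blind forecast of 38.0 kcal/mol for the barrier in electronic energy above the minimum at the reactant end of the path at ωB97M-V/def2-TZVP//B3LYP-D3(BJ)/def2-SVP in the gas phase lies 24.4 kcal/mol under the calculated value.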